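`CC[C:8](C)=[N+:3]=[N-:6].COC[C:5]#[CH:1]`

The diazo carbon C8 of `CC[C:8](C)=[N+:3]=[N-:6]` carries a methyl group and an ethyl group, and the alkyne `COC[C:5]#[CH:1]` has a hydrogen on C1 and a methoxymethyl group on C5. The product is `CC[C@@:8]1(C)[N:3]=[N:6][C:5](COC)=[CH:1]1`.

As drawn, from left to right, this step is a 1,3-dipolar cycloaddition of a diazo compound to an alkyne.

Which atoms carry the reacting bonds on the left side? In the diazo compound, C8 is doubly bonded to N3, which bears the formal positive charge, and N3 is doubly bonded to the terminal nitrogen N6, which bears the formal negative charge. In the alkyne, C1 and C5 share the triple bond, with C1 as the terminal carbon.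

What is new on the right side? Two bonds form: C8-C1 joins the diazo carbon to the terminal alkyne carbon, and N6-C5 joins the terminal nitrogen to the substituted alkyne carbon. The ring that closes has five atoms: C8, N3, N6, C5 and C1.

What is gone? C8-N3 drops to a single bond, and C1-C5 drops to a double bond. The formal charges on N3 and N6 are gone as well.

What does C8 hold in the product? It bears four different groups, the methyl group, the ethyl group, N3 and C1, and it is drawn as a stereocentre with one configuration.

By reaction energy is meant the difference between the separate, relaxed molecules of the two sides; one set of geometries, optimised at B3LYP-D3(BJ)/def2-SVP, serves both levels; all energies are electronic energies in the gas phase. From M06-2X/def2-TZVP to ωB97M-V/def2-TZVP this step's reaction energy goes from -56.7 kcal/mol to -62.0 kcal/mol: a shift of -5.3 kcal/mol. Among the 479 steps counted for this class, the shift has a median of -5.3 kcal/mol, eight of ten from -6.2 kcal/mol to -4.4 kcal/mol; among those counted, this step lies inside that span. For a further step in this class, take 5.3 kcal/mol off the value at M06-2X/def2-TZVP, and the result estimates that step's reaction energy at ωB97M-V/def2-TZVP, give or take 0.9 kcal/mol (how far that span reaches from its median); the margin is on the shift between the two levels alone, not on how accurate either level is. On this step -56.7 kcal/mol less 5.3 kcal/mol gives -62.0 kcal/mol, which is the value computed at ωB97M-V/def2-TZVP to the tenth.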